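`OC[C:2](/[CH:6]=[CH:3]\[CH:9]=[CH2:8])=[CH2:4]>>OC[C:2]1=[CH:6][CH:3]=[CH:9][CH2:8][CH2:4]1`

`CC(=O)c1ccc([C:2](/[CH:6]=[CH:3]\[CH:9]=[CH2:8])=[CH2:4])cc1>>CC(=O)c1ccc([C:2]2=[CH:6][CH:3]=[CH:9][CH2:8][CH2:4]2)cc1`

The two reactions drawn here belong to one class: read from left to right, each is a 6 pi electrocyclic ring closure.

The hydroxymethyl member and the 4-acetylphenyl member share one reacting unit: an open chain of six carbon atoms, running C4, C2, C6, C3, C9, C8, in which double and single bonds alternate. The central double bond of that chain is drawn cis, with C2 and C9 on one side of it. One new bond forms, C8-C4, and it joins the two ends of the chain; no bond breaks as drawn. In the same step C2-C4 drops to a single bond, C3-C6 drops to a single bond and C8-C9 drops to a single bond, while C6-C2 rises to a double bond and C9-C3 rises to a double bond. The one group that is changed stands on C2. In the hydroxymethyl member it is a methylene carbon bearing a hydroxyl group; in the 4-acetylphenyl member it is a benzene ring, joined through one ring carbon, with an acetyl group on the ring carbon opposite. C2 is no end of the new bond: it stands next to C4, which is one. Each product holds a six-membered carbon ring with two double bonds. In each ring the group stays on C2, with C4 and C8 as the two methylene carbons.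

The energies at both levels rest on the geometries optimised at B3LYP-D3(BJ)/def2-SVP; the zero of both barriers is the reactant at its lowest located minimum; every barrier below is an electronic energy in the gas phase; which barrier is the lower is said only for gaps over 1.0 kcal/mol.

At M06-2X/def2-TZVP the barrier is 28.0 kcal/mol for the hydroxymethyl member and 26.8 kcal/mol for the 4-acetylphenyl member; the 4-acetylphenyl member's is the lower by 1.2 kcal/mol.

At ωB97M-V/def2-TZVP, the hydroxymethyl member has a barrier of 27.8 kcal/mol and the 4-acetylphenyl member one of 27.1 kcal/mol: 0.7 kcal/mol apart, and so too close to call.

The change from M06-2X/def2-TZVP to ωB97M-V/def2-TZVP moves the hydroxymethyl member's barrier by -0.2 kcal/mol and the 4-acetylphenyl member's by +0.3 kcal/mol; the 4-acetylphenyl member's barrier less the hydroxymethyl member's makes a gap of -1.2 kcal/mol before the change and of -0.7 kcal/mol after, a move of 0.5 kcal/mol.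

Taking the counted pairs of the class together, 114 pairs of 94 reactions, barriers move by 0.2 kcal/mol in the median, gaps by 0.2 kcal/mol, each taken without its sign; in eight of ten pairs the gap moves by 0.4 kcal/mol at most; where the gap is called at M06-2X/def2-TZVP, in 66 pairs, the order holds at ωB97M-V/def2-TZVP in 50, turns in none and is too close to call in 16; the count takes in this pair too.

If a further pair of this class is in question, carry the gap over from M06-2X/def2-TZVP to ωB97M-V/def2-TZVP unchanged and allow 0.4 kcal/mol, which covers eight cases of ten; a barrier's own median move, 0.2 kcal/mol, does not exceed a gap's 0.2 kcal/mol; what is counted is what the change of level does to a pair's gap, not the error of either level.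

For this pair the gap's move is 0.5 kcal/mol: beyond the 0.4 kcal/mol that covers eight cases of ten; the 4-acetylphenyl member has the lower barrier at M06-2X/def2-TZVP; at ωB97M-V/def2-TZVP the two are too close to call.

How often such an estimate holds was counted on some computed cases of the class; for further cases it may hold less often.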